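Let us start with the bookkeeping, and you can follow it on the labelled reactant `c1ccc(C/[CH:3]=[CH:6]\[O:2][CH2:1][CH:5]=[CH2:4])cc1`. One new bond is made, C3-C4 forms. One old bond is given up, O2-C1 breaks. C3 is the alkene carbon that carries the benzyl group, and C4 is the terminal methylene carbon of the allyl group. O2 is the ether oxygen and C1 is the methylene carbon attached to it. Four bonds between these atoms are redrawn as well. C6-O2 rises to a double bond and C1-C5 rises to a double bond. C3-C6 drops to a single bond and C5-C4 drops to a single bond. The product is the aldehyde `c1ccc(C[C@@H:3]([CH2:4][CH:5]=[CH2:1])[CH:6]=[O:2])cc1`, with a new stereocentre at C3.

How many atoms take part? Count them round: O2, C1, C5, C4, C3, C6 and back to O2. At the transition state the reacting atoms form a ring of six atoms, and its computed shape is a chair.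

The drawings leave several things open. Do the making and the breaking go at one pace, or does one run in front of the other? Where on the path does the top lie? How high is it?

To answer, you walk along the path from the reactant end, and you need two conventions. For the energies, barriers are counted from the minimum at the reactant end of the path; unless something else is named they are given in electronic energy, in the gas phase, at B3LYP-D3(BJ)/def2-SVP. For the bonds, bond orders are Wiberg bond orders in the IAO basis.

Look at the two ends of the chain, C3 and C4, and at the ether link on the other side of the ring. In the calculation, 23% into the stretch of the path in which the bonds change, the electronic energy at B3LYP-D3(BJ)/def2-SVP in the gas phase stands at 22.3 kcal/mol above the minimum at the reactant end of the path; C3-C4 is 2.55 Å long (bond order 0.14), O2-C1 is 1.74 Å long (0.66).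

Where is the top from here? On this scale, the transition state lies at 39% of the stretch of the path in which the bonds change. How high is it? The saddle point stands for a barrier of 25.7 kcal/mol in electronic energy above the minimum at the reactant end of the path at B3LYP-D3(BJ)/def2-SVP in the gas phase. A single-point energy on the same geometry yields a barrier of 31.1 kcal/mol in electronic energy above the minimum at the reactant end of the path at ωB97M-V/def2-TZVP//B3LYP-D3(BJ)/def2-SVP in the gas phase.

Now go to the product end and look at the same two atom pairs once again. There, 96% into the stretch of the path in which the bonds change, the electronic energy at B3LYP-D3(BJ)/def2-SVP in the gas phase stands at 1.9 kcal/mol below the minimum at the reactant end of the path; C3-C4 is 1.70 Å long (bond order 0.88), O2-C1 is 2.45 Å long (0.04).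

That leaves the question of pace. Which of the two bonds moves in front? The computed bond orders settle it: along the path O2-C1 changes before C3-C4.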